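The forecaster could see the drawn structures of one step, the bonds that change, the level, the medium and the question asked, but it could see no number from the calculation. The step as drawn is `FC(F)[C:2](=[O:3])[CH2:6][SiH3:9]>>FC(F)[C:2]([O:3][SiH3:9])=[CH2:6]`. On the left, Si9 carries three hydrogens and is bonded to C6, a methylene carbon. C6 is bonded to the carbonyl carbon C2, and C2 also bears O3 and the difluoromethyl group. On the right, Si9 is bonded to O3, and C2 and C6 are joined by a double bond. Si9-O3 forms and Si9-C6 breaks. C2-O3 drops to a single bond, and C6-C2 rises to a double bond.

The step drawn here, read from left to right, is a 1,3-shift of a silyl group from carbon to oxygen.

The forecaster pictured silicon bridging C6 and O3 at the transition state, in a roughly trigonal bipyramidal arrangement, and mistakenly took both bridging atoms to be axial, though in a four-membered ring at most one of them can be. Silicon should tolerate such a hypervalent geometry well. The forecaster reasoned that the difluoromethyl group on C2 would lower the basicity of O3 and make it a slightly worse acceptor for silicon. The same group should loosen the silicon-carbon bond and stabilise the product. The forecaster concluded that these effects would roughly cancel. The barrier should then stay near that of the same ketone without the fluorines. The forecaster expected Si9-C6 to be appreciably stretched at the transition state and Si9-O3 to be partially formed. It pictured silicon roughly midway between C6 and O3. The bridging arrangement should make the transition state central.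

The computed path comes next. The path has a single stage. Energies need a common footing: unless the sentence names something else, read every energy as electronic energy at ωB97M-V/def2-TZVP on geometries from B3LYP-D3(BJ)/def2-SVP in the gas phase and every barrier as measured from the minimum at the reactant end of the path. For the climb from the reactant, the calculation gives a 30.8 kcal/mol barrier above the minimum at the reactant end of the path, in electronic energy at ωB97M-V/def2-TZVP//B3LYP-D3(BJ)/def2-SVP in the gas phase. The blind forecast of 28.0 kcal/mol for the barrier in electronic energy above the minimum at the reactant end of the path at ωB97M-V/def2-TZVP//B3LYP-D3(BJ)/def2-SVP in the gas phase was 2.8 kcal/mol too low. For the step as a whole, it gives a reaction energy of -10.2 kcal/mol between the minima at the two ends of the path, in electronic energy at ωB97M-V/def2-TZVP//B3LYP-D3(BJ)/def2-SVP in the gas phase.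

What do the two changing bonds to silicon look like along the way? The optimised reactant has Si9-C6 at 1.90 Å at the reactant end of the path. The optimised saddle structure has Si9-C6 at 2.26 Å at the transition state. The forecast of 2.25 Å for Si9-C6 was 0.01 Å too short, which counts as a hit. The new bond to oxygen can be read from its final value in the product, which has Si9-O3 at 1.69 Å at the product end of the path. The saddle structure has Si9-O3 at 1.97 Å at the transition state. The forecast of 1.95 Å for Si9-O3 was 0.02 Å too short, which counts as a hit.

Electron density and bonding give the remaining view of the saddle structure. Here by bond order is meant the Wiberg bond order in the IAO basis, by charge the IAO charge, at B3LYP-D3(BJ)/def2-SVP. The migrating silicon carries a charge of 0.64 e on Si9 at the reactant end of the path and a charge of 0.76 e on Si9 at the transition state. The carbon it leaves has a charge of -0.58 e on C6 at the reactant end of the path and a charge of -0.51 e on C6 at the transition state. The oxygen it approaches has a charge of -0.37 e on O3 at the reactant end of the path and a charge of -0.48 e on O3 at the transition state.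

How far have the bonds come? The two bonds to silicon show a bond order of 0.42 for Si9-O3 and a bond order of 0.40 for Si9-C6. The backbone shows a bond order of 1.40 for C6-C2 and a bond order of 1.40 for C2-O3. Si9-O3 has made 53% of its change in bond order. Si9-C6 has made 56% of its change in bond order. On average the two forming and breaking bonds stand at 54% of their change in bond order. The step has a synchronicity of 0.97 at the transition state. Si9-C6 and Si9-O3 are about equally far along at the transition state. The blind forecast that the transition state would be central holds: this is a central transition state.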